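Let us begin with the bonds that have to be made and broken, and you can read them off the drawing: `CC/[CH:5]=[N+:6](/C)[O-:1].C[C:8](C)=[CH:7]C(F)(F)F>>CC[C@H:5]1[N:6](C)[O:1][C@@H:7](C(F)(F)F)[C:8]1(C)C`. C5-C8 forms and O1-C7 forms, so two new bonds join the two molecules. No bond is drawn as breaking: C5-N6 drops to a single bond, and C8-C7 drops to a single bond. The step drawn here, read from left to right, is a 1,3-dipolar cycloaddition of a nitrone to an alkene.

Take the two molecules one at a time. In `CC/[CH:5]=[N+:6](/C)[O-:1]` you see C5 carrying an ethyl group and a hydrogen, joined by a double bond to N6. N6 carries a methyl group and O1, with a formal plus charge on N6 and a formal minus charge on O1. In `C[C:8](C)=[CH:7]C(F)(F)F` you see C8 carrying two methyl groups, and C7 carrying the trifluoromethyl group and a hydrogen. C7 and C8 share the double bond. So each end of the alkene has its own partner atom: C8 goes to C5, and C7 goes to O1.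

Now look at the drawn product, `CC[C@H:5]1[N:6](C)[O:1][C@@H:7](C(F)(F)F)[C:8]1(C)C`. It holds a five-membered ring. Walk round that ring and you meet C5, N6, O1, C7 and C8, and then C5 again. The transition state in the calculation is the exo one, with the trifluoromethyl group as the reference group.

You need the ground rules for the numbers now. What follows is electronic energy at B3LYP-D3(BJ)/def2-SVP in the gas phase, with each barrier counted from the complex of the two partners, wherever nothing else is named. The bond orders are of Wiberg's kind, in the IAO basis.

Keep your eye on C5-C8 and O1-C7 as you go along the path. 24% into the stretch of the path in which the bonds change, the electronic energy at B3LYP-D3(BJ)/def2-SVP in the gas phase stands at 13.3 kcal/mol above the complex of the two partners; C5-C8 is 2.50 Å long (bond order 0.13), O1-C7 is 2.33 Å long (0.13).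

Where does the transition state lie? The transition state comes at 51% of the stretch of the path in which the bonds change. And what do C5-C8 and O1-C7 look like at that place? 51% into the stretch of the path in which the bonds change, the electronic energy at B3LYP-D3(BJ)/def2-SVP in the gas phase stands at 19.2 kcal/mol above the complex of the two partners; C5-C8 is 2.16 Å long (bond order 0.42), O1-C7 is 2.08 Å long (0.37).

How high is the saddle point, then? You are looking at a barrier that comes to 19.2 kcal/mol above the complex of the two partners, in electronic energy at B3LYP-D3(BJ)/def2-SVP in the gas phase. Beside it stands a barrier that comes to 23.4 kcal/mol above the complex of the two partners, in electronic energy at ωB97M-V/def2-TZVP//B3LYP-D3(BJ)/def2-SVP in the gas phase.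

How far have the two forming bonds come at that saddle point? At the transition state the two forming bonds stand, on average, at 41% of their change in bond order; under 40% counts as early and over 60% as late, so it is central; the per cent of the stretch measures something else, the place on the way. The path has a single stage.

On the other side of the saddle point, look again at C5-C8 and O1-C7. 74% into the stretch of the path in which the bonds change, the electronic energy at B3LYP-D3(BJ)/def2-SVP in the gas phase stands at 11.8 kcal/mol above the complex of the two partners; C5-C8 is 1.87 Å long (bond order 0.74), O1-C7 is 1.86 Å long (0.65).

Mark one thing: the point at 74% of that stretch is not the path's end: its energy stands 27.7 kcal/mol above the minimum at the product end of the path. The calculation yields a reaction energy that comes to -15.9 kcal/mol between the minima at the two ends of the path, in electronic energy at B3LYP-D3(BJ)/def2-SVP in the gas phase.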